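`c1ccc2c([nH]cc2/C=C2\OC(=C(C2=O)C(OCC)=O)N[N:6]([CH:5]2[CH2:2][CH2:4][CH2:7][CH2:1][CH2:3]2)C)n1`

The ring C5-C3-C1-C7-C4-C2 is the answer to your question of what moves here. Look at it inside the whole molecule: `c1ccc2c([nH]cc2/C=C2\OC(=C(C2=O)C(OCC)=O)N[N:6]([CH:5]2[CH2:2][CH2:4][CH2:7][CH2:1][CH2:3]2)C)n1`.

The step is a cyclohexane ring moving out of its chair.

Start at C5, the ring's lone branch point, with C2 and C3 beside it and C7 across the ring. Every other ring carbon carries hydrogens alone. C5 holds N6, a nitrogen that also bears a methyl group and a second nitrogen with its hydrogen. That second nitrogen leads to a furanone ring, which carries an ethyl ester and, through an exocyclic double bond and a methine carbon, a fused pyrrole and pyridine pair. All of this hangs from C5 while the ring folds beneath it.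

The neural network potential OrbMol v2 provided both geometries and energies.

The drawing leaves several things open. How does N6 stand on C5 in the chair? Does that placement settle which chair lies lower? What are the two minima? How deeply is the ring puckered at each point? What does the climb cost, and where does the end lie against the start?

In the chair, N6 on C5 is axial. A chair with an axial group need not be the lower of the ring's two chairs. The ring starts as a chair and finishes as a twist-boat.

The potential mimics ωB97M-V in def2-TZVPD.

At the top of the barrier the ring's puckering amplitude comes to 0.58 Å; it is 0.57 Å in the chair and 0.78 Å in the twist-boat.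

Energies are gas-phase electronic energy, measured from the first minimum.

The ring faces a climb of 9.9 kcal/mol to the saddle point.

The path was followed from a single starting conformer.

The end lies 5.9 kcal/mol above the start. The twist-boat then faces 4.0 kcal/mol for the reverse step.

Other ways out of this chair, and the other chair, were not computed.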